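`Fc1ccccc1[C:5]([C:3]1=[C:6]([CH3:7])CCC1)=[O:9]>>Fc1ccccc1/[C:5](=[C:3]1\CCC[C:6]1=[CH2:7])[OH:9]`

`C1C[C:6]([CH3:7])=[C:3]([C:5](C2CC2)=[O:9])C1>>C1C[C:6](=[CH2:7])/[C:3](=[C:5](/C2CC2)[OH:9])C1`

Each of the two reactions drawn here, read from left to right, is a [1,5] sigmatropic shift of hydrogen from a methyl group, cis to the carbonyl group, to the oxygen of an enone or enal, giving a dienol.

The single change between the two structures is the group on C5: a 2-fluorophenyl ring in the 2-fluorophenyl member, a cyclopropyl ring in the cyclopropyl member. The fluorine of the 2-fluorophenyl ring stands on the ring carbon adjacent to the one attached to C5. Each reactant is a ketone built on a cyclopentene, a five-membered ring with one carbon-carbon double bond. That double bond is C6-C3: C6 bears the methyl carbon C7, and C3 bears the carbonyl carbon C5, whose oxygen is O9. In both reactions the H7-C7 bond breaks and the H7-O9 bond forms. In the same step C7-C6 rises to a double bond, C6-C3 drops to a single bond, C3-C5 rises to a double bond, and C5-O9 drops to a single bond. The changed group is attached to C5, an atom that is bonded directly to O9, the atom receiving H7. C5 itself takes part in neither the bond that forms nor the bond that breaks, and its two bonds to C3 and O9 change order as drawn. Each product is a dienol: O9 carries the former H7 as a hydroxyl group on C5, C5 and C3 are joined by a double bond outside the ring, and C6 and C7 form an exocyclic methylene.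

Two barriers that lie 1.0 kcal/mol or less apart count as too close to call; the level B3LYP-D3(BJ)/def2-SVP and the gas phase apply to every barrier here; a barrier means, for both members, the height above the reactant at its lowest located minimum; both kinds of energy rest on the geometries computed at B3LYP-D3(BJ)/def2-SVP, and the harmonic frequencies are computed there too; 298.15 K and 1 atm, ideal gas, are the conditions of the free energies.

The barriers in electronic energy are 28.4 kcal/mol for the 2-fluorophenyl member and 29.6 kcal/mol for the cyclopropyl member: the 2-fluorophenyl member has the lower barrier, by 1.2 kcal/mol.

In free energy the barrier is 26.5 kcal/mol for the 2-fluorophenyl member and 28.2 kcal/mol for the cyclopropyl member; the gap is 1.7 kcal/mol, and the lower barrier is the 2-fluorophenyl member's.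

Between electronic energy and free energy the two barriers move by -1.9 kcal/mol (the 2-fluorophenyl member) and -1.4 kcal/mol (the cyclopropyl member); the gap between the two, counted as the cyclopropyl member's barrier less the 2-fluorophenyl member's, changes from +1.2 kcal/mol to +1.7 kcal/mol, by 0.5 kcal/mol.

With 199 pairs of 138 reactions of this class counted, the sizes of the moves have these medians: 1.6 kcal/mol for a barrier, 0.2 kcal/mol for a gap; for eight of ten gaps the move is 0.4 kcal/mol or less; 77 of the pairs have a gap that is called in electronic energy: in free energy the order is kept in 66 of these, turned round in none and too close to call in 11; the class's count takes in this pair too.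

Should a further pair of this class come up, the gap in free energy is estimated as the gap in electronic energy, plus or minus 0.4 kcal/mol in eight cases of ten; the barriers themselves move at least twice as far: 1.6 kcal/mol in the median against 0.2 kcal/mol; these numbers leave aside how near the harmonic treatment comes to the truth.

Here the gap moves by 0.5 kcal/mol, which is beyond the allowance of 0.4 kcal/mol; the order of the two holds, with the 2-fluorophenyl member the lower in electronic energy as in free energy.

How often such an estimate holds was counted on some computed cases of the class; for further cases it may hold less often.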